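I look at the drawing before anything else: `C=C/[CH:7]=[N+:1](\C)[CH2-:3].COC[CH:9]=[CH2:6]>>C=C[C@H:7]1[N:1](C)[CH2:3][CH2:6][C@@H:9]1COC`. The forecaster's first thought would be that the dipole on the left should be strongly nucleophilic and reactive. As drawn, from left to right, this step is a 1,3-dipolar cycloaddition of an azomethine ylide to an alkene. Partner A is `C=C/[CH:7]=[N+:1](/[CH2-:3])C`, which bears N1, C3 and C7, and partner B is `[CH2:6]=[CH:9]COC`, which bears C6 and C9.

Now I read the structures atom by atom. N1 carries a methyl group and stands between C3 and C7. C3 is a bare methylene end. C7 carries a vinyl group. In partner B, C6 is the unsubstituted alkene carbon. C9 carries the methoxymethyl group. Two bonds form, C3-C6 and C7-C9. C7-N1 drops to a single bond. C9-C6 drops to a single bond. A five-membered ring closes, with N1, C3, C6, C9 and C7 as its members. The vinyl group stays on C7. The methoxymethyl group stays on C9. That much I can commit to from the drawing alone.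

The forecaster expected C3 to lead the attack on C6. It reasoned that the vinyl group should make C7 the less nucleophilic end. It expected C7-C9 to lag behind as the link between the two substituted ends. The forecaster concluded that C3-C6 should be the shorter contact at the saddle point and C7-C9 the longer one. The forecaster reasoned that a reactive dipole and two strong new bonds should bring the saddle point before much bond formation. It concluded that the transition state should be early. The forecaster assumed that the complex had already paid part of the entropic cost. It expected the unactivated alkene to demand some electronic push. It guessed a value for the barrier from those two points.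

I turn to the calculation now. Does the path stop anywhere on the way? The path runs in one stage.

How high is the climb? I need the convention before I answer. What follows is free energy (low modes after Grimme, 1 M) at ωB97M-V/def2-TZVP on geometries from B3LYP-D3(BJ)/def2-SVP in the gas phase, with each barrier counted from the complex of the two partners, wherever nothing else is named. Level after level on the same structures (the saddle point and the minima on both sides, from B3LYP-D3(BJ)/def2-SVP), the barrier in free energy (low modes after Grimme, 1 M) above the complex of the two partners in the gas phase reads 4.4 kcal/mol at B3LYP-D3(BJ)/def2-SVP, 5.1 kcal/mol at M06-2X/6-311+G(d,p), 5.8 kcal/mol at ωB97X-D/6-311+G(d,p), 5.1 kcal/mol at ωB97X-D/def2-SVP and 5.5 kcal/mol at ωB97M-V/def2-TZVP. The blind forecast of 18.0 kcal/mol for the barrier in free energy (low modes after Grimme, 1 M) above the complex of the two partners at ωB97M-V/def2-TZVP//B3LYP-D3(BJ)/def2-SVP in the gas phase was 12.5 kcal/mol too high.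

How does the step end? The path closes with a -52.4 kcal/mol reaction energy in free energy (low modes after Grimme, 1 M) between the minima at the two ends of the path at ωB97M-V/def2-TZVP//B3LYP-D3(BJ)/def2-SVP in the gas phase.

What does bending each partner cost? The electronic distortion energy of partner B at B3LYP-D3(BJ)/def2-SVP in the gas phase, 4.5 kcal/mol, is smaller than that of partner A, 6.0 kcal/mol. The saddle point also carries an electronic interaction energy of -14.5 kcal/mol between the two distorted partners at the transition state at B3LYP-D3(BJ)/def2-SVP in the gas phase.

Now the geometry, one contact at a time. I take up C7-C9 now. The optimised saddle point has a C7-C9 distance of 2.54 Å at the transition state. The forecast of 2.48 Å for C7-C9 was 0.06 Å too short, which counts as a hit. The other new contact is C3-C6. The optimised structure shows a C3-C6 distance of 2.38 Å. The forecast of 2.20 Å for C3-C6 was 0.18 Å too short. At the other end of the path stand a C7-C9 distance of 1.57 Å at the product end of the path and a C3-C6 distance of 1.55 Å.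

Where does the charge go? I need the definitions for that. The bond orders are of Wiberg's kind, in the IAO basis and the charges are IAO charges, at B3LYP-D3(BJ)/def2-SVP. Partner A has given up 0.13 e of charge at the transition state, and partner B has taken up 0.13 e of charge at the transition state.

How far have the bonds come? The new bonds stand at a C7-C9 bond order of 0.20 at the transition state and a C3-C6 bond order of 0.29. The bonds of the dipole stand at a C7-N1 bond order of 1.28 and an N1-C3 bond order of 1.31. The alkene bond stands at a C9-C6 bond order of 1.65. The two forming bonds have made 22% of their change in bond order on average. The blind forecast that the transition state would be early holds: the saddle point is early.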